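Start at the reactant end of the path, where no bond has begun to change, and write the step down as drawn: `COC(=O)[c:7]1c(=O)o[cH:4][cH:3][cH:9]1.C[C:8](C)=[CH2:2]>>COC(=O)[C@@:7]12C(=O)O[C@@H:4]([CH:3]=[CH:9]1)[CH2:2][C:8]2(C)C`. The step drawn here, read from left to right, is a Diels-Alder reaction of a 2-pyrone with an alkene.

Go through the pyrone `COC(=O)[c:7]1[cH:9][cH:3][cH:4]oc1=O` atom by atom. Its ring has six members: C7, the lactone carbonyl carbon, the ring oxygen, C4, C3 and C9. Written with localised bonds, it has carbon-carbon double bonds at C7-C9 and C3-C4, joined by the single bond C9-C3. C7 carries the methyl ester group and no hydrogen. It is also bonded to the lactone carbonyl carbon, so two carbonyl groups sit directly on C7. C4 carries one hydrogen and is bonded to the ring oxygen. C3 and C9 each carry one hydrogen and no other group.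

The alkene `[CH2:2]=[C:8](C)C` is simple to read. C8 bears two methyl groups and no hydrogen, and C2 is a methylene end with two hydrogens.

Two bonds form: C7-C8 and C4-C2. So the carbon with the ester group meets the carbon with the two methyl groups, and the carbon on the ring oxygen meets the methylene end. No bond breaks in the step as drawn. C7-C9 drops to a single bond, C3-C4 drops to a single bond, and C8-C2 drops to a single bond. C9-C3 rises to a double bond.

The product `COC(=O)[C@@:7]12[CH:9]=[CH:3][C@@H:4]([CH2:2][C:8]1(C)C)OC2=O` is a bicycle with C7 and C4 as its bridgeheads. Three bridges of two atoms each link them: the lactone carbonyl carbon with the ring oxygen, C9 with C3, and C8 with C2. The lactone and the methyl ester group both come through intact. C7 ends up with four carbon neighbours: the ester carbon, the lactone carbonyl carbon, C9 and C8. C8 also has four carbon neighbours: C7, C2 and its two methyl groups. C4 keeps its hydrogen and its ring oxygen, and it gains C2 as a neighbour beside C3.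

Energies are electronic, at B3LYP-D3(BJ)/def2-SVP in the gas phase, counted from the complex of the two partners; how far a bond has come means the share made of its change in Wiberg bond order between the path's two ends. The barrier comes to 21.5 kcal/mol, the reaction energy to -13.6 kcal/mol. At the saddle point C7-C8 measures 2.62 Å (bond order 0.21) and C4-C2 measures 1.98 Å (bond order 0.51). At the saddle point the two forming bonds have come 37% of their way on the mean; its class, 181 steps computed alike, has a median of 40%, with eight of ten from 37% to 43%: this step lies at the lower edge of that span, within a point of its end. These steps split at their median reaction energy, -14.4 kcal/mol: the more downhill half has its saddle points at a median of 40%, the other half at 41%: within a point of each other: in this class the two halves do not part; this step is of the less downhill half. Three classes computed alike, in the order of their median reaction energies, each with that median and with the median of how far the bonds have come at its saddle points: 63 steps of the kind a 1,3-dipolar cycloaddition of a nitrile imine to a nitrile: -79.2 kcal/mol, 17%; this step's own class, 181 steps: -14.4 kcal/mol, 40%; 189 steps of the kind a loss of dihydrogen from a five-membered ring (a 1,4-elimination across the ring): +10.5 kcal/mol, 47%. Within 3 points of the median of this step's class: there lie eight of ten or more of its steps, and so much a next step of the class has to allow for. With the geometries unchanged, a better level, ωB97M-V/def2-TZVP, gives this step a reaction energy of -21.7 kcal/mol. At ωB97M-V/def2-TZVP the median reaction energy for this step's class would be about -21 kcal/mol in place of -14.4 kcal/mol.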